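`C1CC1/[CH:9]=[CH:5]/[CH:3]=[CH2:7].C[N:2]=[O:8]>>C[N:2]1[CH2:7][CH:3]=[CH:5][C@@H:9](C2CC2)[O:8]1`

`[CH2:7]=[CH:3][CH:5]=[CH2:9].C[N:2]=[O:8]>>C[N:2]1[CH2:7][CH:3]=[CH:5][CH2:9][O:8]1`

The pair shown is made of two reactions of a single class: from left to right as drawn, a hetero-Diels-Alder reaction of a diene with a heterodienophile each time.

The one change between the two structures stands on C9: the cyclopropyl member carries a cyclopropyl group on this carbon, and the hydrogen member carries a hydrogen atom there. The left-hand side of each reaction holds two molecules. One is a diene with the carbon chain C7, C3, C5, C9, drawn with double bonds at C7-C3 and C5-C9. The other is a nitroso compound with a methyl group on N2 and a double bond at N2-O8. The right-hand side holds one molecule, a six-membered ring made of N2, C7, C3, C5, C9 and O8. Two bonds form in each reaction: C7-N2 and C9-O8, which close the ring. C7-C3, C5-C9 and N2-O8 each drop to a single bond, and C3-C5 rises to a double bond. On the left-hand side, the changed group is bonded to C9 at the end of the diene chain, and C9 is double-bonded to C5. On the right-hand side, it is bonded to the same C9, now a ring carbon with single bonds to C5 and O8. In both members, the group therefore stands directly on an atom whose bonds change.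

The structures of reactants and products were optimised once, at B3LYP-D3(BJ)/def2-SVP, and both levels use them; only the level changes; the reaction energies stay electronic and in the gas phase; both reaction energies are defined alike: the difference between the separate, relaxed molecules of the two sides, with the left-hand side subtracted; two reaction energies within 1.0 kcal/mol of each other are too close to call; otherwise the more negative one is named as the lower.

The cyclopropyl member's reaction energy at M06-2X/def2-TZVP amounts to -35.7 kcal/mol, the hydrogen member's to -36.9 kcal/mol: a difference of 1.2 kcal/mol, and the hydrogen member lies lower.

At ωB97M-V/def2-TZVP the cyclopropyl member shows a reaction energy of -35.1 kcal/mol, the hydrogen member one of -35.2 kcal/mol; neither is named as the lower, since 0.1 kcal/mol is too close to call.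

The difference, the hydrogen member's reaction energy less the cyclopropyl member's, is itself a reaction energy: that of a formal exchange, the hydrogen member's reaction run forwards and the cyclopropyl member's run backwards.

Between M06-2X/def2-TZVP and ωB97M-V/def2-TZVP the shifts in reaction energy are +0.6 kcal/mol for the cyclopropyl member, +1.7 kcal/mol for the hydrogen member: the difference goes from -1.2 kcal/mol to -0.1 kcal/mol, a change of 1.1 kcal/mol.

Within the class (527 counted pairs from 530 reactions), by size, reaction energies shift by 0.7 kcal/mol in the median and differences change by 0.2 kcal/mol; eight in ten differences change by no more than 0.5 kcal/mol; of 373 pairs with a lower member at M06-2X/def2-TZVP, that member is still the lower at ωB97M-V/def2-TZVP in 354, the other one in none, and the call is too close in 19; that count includes this pair.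

For a pair of the class that was not counted, the difference at ωB97M-V/def2-TZVP can be put equal to the one at M06-2X/def2-TZVP, a rule that is off by 0.5 kcal/mol or less eight times out of ten; of the 373 ranked pairs the ranking survives in 354; for a single reaction energy the median shift is 0.7 kcal/mol, two times the difference's 0.2 kcal/mol or more; agreement between the two settings is counted; the accuracy of either level is a separate matter.

Carried over unchanged, this pair's difference would be off by 1.1 kcal/mol, outside the 0.5 kcal/mol allowed; the hydrogen member lies lower at M06-2X/def2-TZVP, while at ωB97M-V/def2-TZVP no lower member can be named.

How often such an estimate holds was counted on some computed cases of the class; for further cases it may hold less often.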